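`C/[N:1]=[N+:5](\C)[N-:2]C(=O)C(F)(F)F.C1C[CH:7]=[CH:9]O1`

On the left of the drawing, N1 carries a methyl group and is double-bonded to N5, the middle atom of the chain. N5 carries a second methyl group and the formal positive charge. N2, at the other end of the chain, carries the formal negative charge and a trifluoroacetyl group, whose carbonyl carbon is bonded directly to N2. The second partner is a five-membered ring with one oxygen atom. Its double bond joins C7 and C9. C9 is bonded to the ring oxygen, and C7 to a ring methylene group. The reaction as drawn is `C/[N:1]=[N+:5](\C)[N-:2]C(=O)C(F)(F)F.C1C[CH:7]=[CH:9]O1>>C[N:1]1[N:5](C)[N:2](C(=O)C(F)(F)F)[C@@H:9]2OCC[C@H:7]12`.

The step drawn here, read from left to right, is a 1,3-dipolar cycloaddition of an azimine to an alkene.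

The drawing pairs N1 with C7 and N2 with C9: the methyl-bearing end of the chain meets the carbon next to the ring methylene, and the acylated end meets the carbon that carries the ring oxygen. Two bonds form, N1-C7 and N2-C9. N1-N5 drops to a single bond, and C7-C9 drops to a single bond. The product holds two fused five-membered rings. As drawn, all three of its nitrogen atoms are neutral, N2 keeps the trifluoroacetyl group, and C7 and C9 have become stereocentres.

For the path itself, the level is B3LYP-D3(BJ)/def2-SVP in the gas phase and the energies are given in electronic energy, unless something else is named; a barrier is counted from the complex of the two partners. The path computed for this step runs through the endo saddle point. The charges are IAO charges and the bond orders are of Wiberg's kind, in the IAO basis.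

The atoms to watch are N1 and C7, and N2 and C9. How far apart do these pairs stand on the climb towards the transition state? 27% into the stretch of the path in which the bonds change, the electronic energy at B3LYP-D3(BJ)/def2-SVP in the gas phase stands at 10.1 kcal/mol above the complex of the two partners; N1-C7 is 2.39 Å long (bond order 0.17), N2-C9 is 2.46 Å long (0.11).

Where does the transition state lie? The transition state comes at 49% of the stretch of the path in which the bonds change. Judged by how far the bond changes have come, the transition state is early. Along the path the bonds change in one stage.

How high is the transition state? The calculation arrives at a barrier in electronic energy above the complex of the two partners at B3LYP-D3(BJ)/def2-SVP in the gas phase that comes to 13.7 kcal/mol. Beside it stands a barrier in electronic energy above the complex of the two partners at ωB97M-V/def2-TZVP//B3LYP-D3(BJ)/def2-SVP in the gas phase that comes to 20.4 kcal/mol.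

What do N1-C7 and N2-C9 look like on the descent from the transition state? 74% into the stretch of the path in which the bonds change, the electronic energy at B3LYP-D3(BJ)/def2-SVP in the gas phase stands at 1.0 kcal/mol above the complex of the two partners; N1-C7 is 1.65 Å long (bond order 0.86), N2-C9 is 1.98 Å long (0.55).

At 74% of that stretch the path is not yet at its end: the energy there lies 30.0 kcal/mol above the minimum at the product end of the path. The step comes with a reaction energy of -29.0 kcal/mol in electronic energy between the minima at the two ends of the path at B3LYP-D3(BJ)/def2-SVP in the gas phase.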